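Which bonds have to be made and broken, by atom label, in `C[O:5][C@@:7]1(CC(F)(F)F)[N:1]=[N:8]1>>C[O:5][C:7]CC(F)(F)F.[N:1]#[N:8]`? As drawn, from left to right, this step is a loss of dinitrogen from a diazirine to a carbene. Take the reactant, `C[O:5][C@@:7]1(CC(F)(F)F)[N:1]=[N:8]1`, and read it slowly with me. What is the ring? It is a three-membered ring of C7, N1 and N8, with a double bond between N1 and N8. C7 is the one carbon of that ring, and it holds two substituents outside the ring. One is a methoxy group, attached through O5. The other is a methylene carbon that carries a trifluoromethyl group. You will notice that C7 bears no hydrogen on either side of the arrow.

Now, which bonds break? C7-N1 and C7-N8 break, and these are the two ring bonds at carbon. Does a new bond appear between two atoms that were apart in the reactant? The drawing shows none, so you can look for the changes among the atoms that are already joined. What happens to the link between the two nitrogens? N1 and N8 carry a double bond on the left, and on the right they are the triple bond of `N#N`, bonded to each other and to nothing else. And O5-C7? You see it drawn as a single bond on both sides.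

The new thing on the right is the carbene `C[O:5][C:7]CC(F)(F)F`, in which C7 bears just two substituents, O5 and the methylene carbon. The methyl group on O5 and the three fluorines stand as drawn on both sides. You begin with one molecule and end with two.

On geometries from B3LYP-D3(BJ)/def2-SVP throughout: electronic energies in the gas phase, with barriers from the reactant at its lowest located minimum. From B3LYP-D3(BJ)/def2-SVP to B3LYP-D3(BJ)/def2-TZVP this step's barrier goes from 28.0 kcal/mol to 24.0 kcal/mol: by -4.0 kcal/mol. Its class, 53 steps computed alike, has a median of -4.3 kcal/mol for that change, with eight of ten from -5.3 kcal/mol to -3.4 kcal/mol: this step lies inside that span. For a next step of this class computed alike: add the class's median to the barrier at B3LYP-D3(BJ)/def2-SVP and allow for 1.0 kcal/mol: in eight of ten or more of these steps the sum lay that near the barrier at B3LYP-D3(BJ)/def2-TZVP. On this step itself 28.0 kcal/mol with the median added gives 23.7 kcal/mol, 0.3 kcal/mol from the 24.0 kcal/mol at B3LYP-D3(BJ)/def2-TZVP: within that allowance; without the median added the miss is 4.0 kcal/mol; this step is itself among the 53 steps counted.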